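The bonds to make and break stand in the drawing `N[N:5]([C:6](O)=[O:8])[CH3:2]>>N/[N:5]=[C:6](\O)[O:8][CH3:2]`: C2-O8 forms and C2-N5 breaks. Sorted by what happens to the bonds, this step stands with steps that start from one molecule, from two public data sets, recomputed alike, in which likewise a carbon-oxygen bond forms, a carbon-nitrogen bond breaks, a carbon-nitrogen single bond becomes a double bond and a carbon-oxygen double bond becomes a single bond. For the class it counts which bonds change and which of them share an atom, nothing else in the molecule; no member has more than 10 non-hydrogen atoms.

The starting material is a carbamic acid. Its nitrogen N5 carries three groups: the methyl carbon C2, an amino group and the carbonyl carbon C6. C6 bears a hydroxyl group and the doubly bonded oxygen O8. N5 and O8 are both bonded to C6, so the methyl group shifts between two neighbours of the same carbon. No outside partner takes part: one molecule goes in, and one molecule with the same atoms comes out. C2 leaves N5 and arrives on O8 with its three hydrogens. N5-C6 rises to a double bond, and C6-O8 drops to a single bond. What is new in the product is a methoxy group on C6, built from O8 and C2, and a carbon-nitrogen double bond. C6 now bears that methoxy group, the hydroxyl group and N5, while N5 bears the amino group and the double bond to C6. At the saddle point, C2, N5, C6 and O8 form a ring of four atoms.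

Gas phase, electronic energies, barriers from the minimum at the reactant end of the path; the geometries come from B3LYP-D3(BJ)/def2-SVP. This step's barrier is 75.4 kcal/mol at B3LYP-D3(BJ)/def2-SVP and 76.4 kcal/mol at ωB97M-V/def2-TZVP: it moves by +1.0 kcal/mol. Over 122 steps of the class, computed alike, that change has a median of -1.3 kcal/mol; its middle eight tenths run from -2.6 kcal/mol to +2.0 kcal/mol: this step lies inside that span. Here the allowance outweighs the class's median move, -1.3 kcal/mol; for a next step of this class computed alike, add the class's median to its barrier at B3LYP-D3(BJ)/def2-SVP and allow 3.3 kcal/mol either way for the barrier at ωB97M-V/def2-TZVP: of the steps counted, eight of ten or more bear that out. With nothing added this step's barriers at B3LYP-D3(BJ)/def2-SVP and at ωB97M-V/def2-TZVP lie 1.0 kcal/mol apart; once the median is added the distance is 2.3 kcal/mol (the sum: 74.1 kcal/mol): within the allowance; here the barrier at B3LYP-D3(BJ)/def2-SVP taken as it is lies nearer than the sum. This step is one of the 122 steps counted.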